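`C[C:8](C)=[O+:9][O-:2].C1CC1C[OH:6]>>C[C:8](C)([O:9][OH:2])[O:6]CC1CC1`

`C[C:8](C)=[O+:9][O-:2].C1COC(C[OH:6])O1>>C[C:8](C)([O:9][OH:2])[O:6]CC1OCCO1`

The two reactions shown share their class: either one, taken from left to right as drawn, is an addition of the O-H bond of a single water or alcohol molecule across a carbonyl oxide, computed in the gas phase.

Both reactions start from the same carbonyl oxide on the left-hand side: C8 carries two methyl groups and a double bond to O9, and O9, with a positive charge, is joined to O2, with a negative charge. Beside it stands an alcohol, whose O6 carries H6 and a methylene carbon. The right-hand side of each reaction is one neutral molecule. The bonds are the same in both members: C8-O6 forms, O2-H6 forms, O6-H6 breaks, and C8-O9 drops to a single bond. C8 ends up carrying O6 and the chain O9-O2-H6.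

The one changed group hangs on the methylene carbon. In the cyclopropyl member it is a three-membered ring of carbons. In the 1,3-dioxolan-2-yl member it is a five-membered ring of three carbons and two oxygens, joined through the carbon that lies between the two oxygens. On the left-hand side, the methylene carbon stands between this group and O6, and on the right-hand side it still does. The group therefore sits not on an atom whose bonds change but on a neighbour of one, on both sides.

Reaction energies are ranked with their signs, the more negative being the lower, and not ranked at 1.0 kcal/mol or less apart; both reaction energies are defined alike: the difference between the separate, relaxed molecules of the two sides, with the left-hand side subtracted; the structures of reactants and products were optimised once, at B3LYP-D3(BJ)/def2-SVP, and their harmonic frequencies come from that level too; what is compared throughout is the reaction energy at B3LYP-D3(BJ)/def2-SVP in the gas phase; each free energy is that of ideal gases at 1 atm and 298.15 K; both reactions join two molecules into one; the entropy lost with the free motion of two molecules enters only the free energy, with a plus sign.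

The cyclopropyl member has a reaction energy of -43.5 kcal/mol in electronic energy, the 1,3-dioxolan-2-yl member one of -47.7 kcal/mol; the two differ by 4.2 kcal/mol, with the 1,3-dioxolan-2-yl member the lower.

In free energy the reaction energy of the cyclopropyl member is -27.8 kcal/mol and that of the 1,3-dioxolan-2-yl member -30.7 kcal/mol; the difference comes to 2.9 kcal/mol, and the lower value belongs to the 1,3-dioxolan-2-yl member.

Subtracting the cyclopropyl member's reaction energy from the 1,3-dioxolan-2-yl member's gives the energy of a formal exchange: the 1,3-dioxolan-2-yl member's reaction forwards, the cyclopropyl member's backwards.

From electronic energy to free energy, +15.7 kcal/mol is the shift of the cyclopropyl member's reaction energy and +17.0 kcal/mol that of the 1,3-dioxolan-2-yl member's; with its sign, the difference is -4.2 kcal/mol before and -2.9 kcal/mol after the change, 1.3 kcal/mol apart.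

For this class the count runs over 156 pairs, which draw on 119 reactions: by size, reaction energies shift by 15.4 kcal/mol in the median and differences change by 0.6 kcal/mol; eight in ten differences change by no more than 1.3 kcal/mol; for the 99 pairs that can be ranked in electronic energy, the ranking in free energy is the same in 90, reversed in 1 and too close to call in 8; this pair is one of the pairs counted for the class.

On a further pair from this class, no correction is applied: the difference in electronic energy is taken over in free energy, and eight times out of ten that misses by 1.3 kcal/mol or less; of the 99 ranked pairs the ranking survives in 90; a difference changes by 0.6 kcal/mol in the median, a reaction energy on its own shifts by 15.4 kcal/mol: at least twice as much; the 1.3 kcal/mol reflects how the differences scatter, not how accurate the harmonic treatment is.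

This pair's own difference changes by 1.3 kcal/mol between the two settings, within the rule's 1.3 kcal/mol; in electronic energy as in free energy, the lower reaction energy belongs to the 1,3-dioxolan-2-yl member.

How often such an estimate holds was counted on some computed cases of the class; for further cases it may hold less often.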